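A: Every bond stays in place across this step, and the start and the end share one drawing: `c1ccc(COc2cc3c(C4(C[CH2:4][N:6]([C:5](=[O:1])[C:2](F)(F)F)[CH2:3]3)C=CC(=O)C=C4)cc2)cc1`.

B: The drawing holds a benzene ring fused to a seven-membered ring, a benzyloxy group on that benzene ring, and a six-membered dienone ring joined to the seven-membered ring through a spiro carbon.

A: Where do the numbers for this step come from?

B: Coordinates and energies were taken from OrbMol v2 (a neural network potential).

A: The moving part is C5-N6. C5 carries O1 and C2, and C2 is the carbon of the trifluoromethyl group. N6 sits in the seven-membered ring between C3, the benzylic methylene, and C4, the aliphatic methylene.

B: What happens here is a rotation around the bond from carbon to nitrogen of a tertiary amide.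

A: A forecaster saw the drawing and the motion alone.

B: The forecaster took the dienone and the benzyloxy group to lie too far away to matter much, apart from weak long-range electrostatics. The strongly withdrawing trifluoromethyl group on C2 made C5 more electron-poor, and the forecaster reasoned that this strengthened donation from the nitrogen lone pair into the carbonyl, which put the barrier somewhat above that of an ordinary dialkyl acetamide in the gas phase. The ring hindered the twist a little, yet the forecaster judged that the nitrogen could pyramidalise at the saddle and that the bulky trifluoromethyl group relieved some crowding on twisting, and both effects trimmed the barrier slightly. The two rotamers differed, in the forecaster's view, only in which methylene sat beside O1 and which sat beside the trifluoromethyl group. The forecaster reasoned that the slightly more positive benzylic hydrogens on C3 preferred the carbonyl oxygen and that this placement moved the aryl side away from the fluorines, which left the end very slightly lower. At the saddle the forecaster pictured resonance lost, with C5-N6 stretched well beyond its resting length and the nitrogen pyramidal.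

A: Where do C3 and C4 stand in the calculation?

B: At the outset C4 stands on the side of O1, and at the finish C3 does. The torsion O1-C5-N6-C4 moves from about 0° at the outset to 68° at the top and to about 170° at the finish. The dihedral angle O1-C5-N6-C3 is about 180° at the outset, -60° at the top and about 10° at the finish.

A: How do the groups on N6 sit at the saddle point?

B: At the top both groups on N6 lean toward O1, one on each face of the carbonyl plane. The angle sum at N6 goes from 360° at the outset to about 335° at the top and to 358° at the finish.

A: What about the energies?

B: Barriers start from the starting minimum, in gas-phase electronic energy, unless noted. The computation yields a saddle point 20.0 kcal/mol above the start in electronic energy. The barrier rests on a single initial conformer.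

A: Now set the forecast beside that figure.

B: On the barrier in electronic energy the forecaster offered 17.5 kcal/mol, which is 2.5 kcal/mol too low. The same path carries a free energy barrier of 19.2 kcal/mol at 298 K (Grimme's treatment of low modes).

A: And how do the two ends of the step compare?

B: Counted from the start, the final form is 2.1 kcal/mol higher in electronic energy. The forecast of -0.3 kcal/mol for the end minus the start in electronic energy ended up 2.4 kcal/mol too low. In free energy at 298 K the end lies at 2.1 kcal/mol against the start. The finish then faces a return barrier of 17.9 kcal/mol in electronic energy.

A: What happens around the carbonyl carbon?

B: C5-C2 goes from 1.55 Å at the outset to 1.54 Å at the top and to 1.55 Å at the finish. C5-O1 goes from 1.21 Å at the outset to 1.19 Å at the top and to 1.21 Å at the finish.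

A: What was the source of these numbers trained on?

B: The potential stands in for ωB97M-V with def2-TZVPD.

A: And the axis itself?

B: At the top C5-N6 measures 1.42 Å; it is 1.35 Å at the outset and 1.35 Å at the finish. On the axis at the transition state the forecaster named 1.44 Å, which is 0.02 Å too long.

A: Is this the only way the bond turns?

B: Only one of the two ways over the top was calculated.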